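A student asks: how high is the barrier of this step, and what does it mean that several different numbers all get called the barrier?

Start with the bonds in `Fc1cc(F)cc([C:3]#[C:8][CH2:7][S:5][CH:9]=[CH2:4])c1>>Fc1cc(F)cc([C:3]([CH2:4][CH:9]=[S:5])=[C:8]=[CH2:7])c1`: C4-C3 forms and S5-C7 breaks. Read the left side atom by atom. S5 links the vinyl carbon C9 to the methylene carbon C7, and C7 is joined to the alkyne carbon C8, whose partner C3 bears the difluorophenyl ring. On the right side, C3 carries C4, and C8 is the central carbon of the allene. The drawing changes elsewhere too: C9-S5 rises to a double bond, C4-C9 drops to a single bond, C7-C8 rises to a double bond, and C8-C3 goes from triple to double. At the transition state the reacting atoms form a ring of six atoms. The step drawn here, read from left to right, is a propargyl Claisen-type [3,3]-sigmatropic rearrangement to an allene.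

Two questions are open. How high does the saddle point lie above the reactant? And how does that height read in another kind of energy, or at another level of theory?

Let us fix the terms: what follows is electronic energy at ωB97M-V/def2-TZVP on geometries from B3LYP-D3(BJ)/def2-SVP in the gas phase, with each barrier counted from the reactant at its lowest located minimum, wherever nothing else is named. In the calculation, the step has a barrier that comes to 29.2 kcal/mol in electronic energy above the reactant at its lowest located minimum at ωB97M-V/def2-TZVP//B3LYP-D3(BJ)/def2-SVP in the gas phase.

Now walk through the kinds of energy for that same saddle point. Once zero-point energy enters, the step shows a barrier that comes to 28.4 kcal/mol in electronic energy with zero-point energy above the reactant at its lowest located minimum at ωB97M-V/def2-TZVP//B3LYP-D3(BJ)/def2-SVP in the gas phase. The enthalpy of activation is the difference in enthalpy between the saddle point and the reactant, the heat that has to go in at constant pressure to reach the saddle point. For this step the calculation arrives at a barrier that comes to 27.8 kcal/mol in enthalpy above the reactant at its lowest located minimum at ωB97M-V/def2-TZVP//B3LYP-D3(BJ)/def2-SVP in the gas phase. Free energy in the harmonic treatment brings us to a barrier that comes to 30.9 kcal/mol in free energy (harmonic, 1 atm) above the reactant at its lowest located minimum at ωB97M-V/def2-TZVP//B3LYP-D3(BJ)/def2-SVP in the gas phase. With the low modes treated after Grimme, the same saddle point has a barrier that comes to 29.8 kcal/mol in free energy (low modes after Grimme, 1 atm) above the reactant at its lowest located minimum at ωB97M-V/def2-TZVP//B3LYP-D3(BJ)/def2-SVP in the gas phase. Switching the standard state of the harmonic free energy leads to a barrier that comes to 30.9 kcal/mol in free energy (harmonic, 1 M) above the reactant at its lowest located minimum at ωB97M-V/def2-TZVP//B3LYP-D3(BJ)/def2-SVP in the gas phase. Switching it for the Grimme treatment leads to a barrier that comes to 29.8 kcal/mol in free energy (low modes after Grimme, 1 M) above the reactant at its lowest located minimum at ωB97M-V/def2-TZVP//B3LYP-D3(BJ)/def2-SVP in the gas phase.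

Now hold the geometries still and change only the level of theory. Side by side, with the saddle point and the minima on both sides kept as optimised at B3LYP-D3(BJ)/def2-SVP, the barrier in electronic energy above the reactant at its lowest located minimum in the gas phase comes to 23.0 kcal/mol at B3LYP-D3(BJ)/def2-SVP, 28.4 kcal/mol at M06-2X/def2-TZVP, 25.2 kcal/mol at PBE0-D3(BJ)/def2-TZVP and 29.2 kcal/mol at ωB97M-V/def2-TZVP. Against the geometry's own level, from B3LYP-D3(BJ)/def2-SVP to M06-2X/def2-TZVP//B3LYP-D3(BJ)/def2-SVP the barrier, counted from the reactant at its lowest located minimum, rises by 5.4 kcal/mol; both barriers are in electronic energy in the gas phase. In the same comparison, from B3LYP-D3(BJ)/def2-SVP to PBE0-D3(BJ)/def2-TZVP//B3LYP-D3(BJ)/def2-SVP the barrier, counted from the reactant at its lowest located minimum, rises by 2.2 kcal/mol; both barriers are in electronic energy in the gas phase.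

Where does the step lead? It has a reaction energy of -6.6 kcal/mol in electronic energy between the minima at the two ends of the path at B3LYP-D3(BJ)/def2-SVP in the gas phase. It ends with a reaction energy of -4.3 kcal/mol in electronic energy between the minima at the two ends of the path at ωB97M-V/def2-TZVP//B3LYP-D3(BJ)/def2-SVP in the gas phase.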